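Two drawings come first, and a careful reader takes nothing from either on trust until each atom has been traced: the first reaction is `O[CH:8]=[O:13].N[CH:4]=[O:12]>>N[CH:4]1[O:13][CH:8](O)[O:12]1` and the second reaction is `C/[N:2]=[N:6]/[NH2:9].CO[CH:1]=[CH2:7]>>CO[C@@H:1](/[N+:6](=[N:2]\C)[NH-:9])[CH3:7]`. How do the barriers of formic acid closing a ring with formamide and of a methyl triazene adding to methyl vinyl ether stand to each other in electronic energy, and how in free energy?

Begin with what can be checked by eye. The first reaction joins formic acid and formamide. In formic acid the carbon C8 carries a hydroxyl group, a hydrogen and the carbonyl oxygen O13. Formamide has the same layout with an amino group in place of the hydroxyl group: C4 carries the amino group, a hydrogen and the carbonyl oxygen O12. Each carbonyl carbon meets the carbonyl oxygen of its partner. Two bonds form, C4-O13 and O12-C8. In the same step C4-O12 drops to a single bond, and C8-O13 drops to a single bond. Trace the atoms round the product and they run C4, O13, C8, O12 and back to C4. The product is a saturated four-membered ring of alternating carbon and oxygen atoms. The amino group stays on C4, the hydroxyl group stays on C8, and each of these carbons keeps its hydrogen. Both carbons now carry two ring oxygens, and that ring is what the starting drawing lacks. Every hydrogen of the first reaction stands at the end on the atom that carried it at the start: on the two carbons, on the hydroxyl oxygen and on the amino nitrogen. Formal charges appear nowhere in this drawing.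

The second reaction pairs a methyl triazene with methyl vinyl ether. The triazene is a chain of three nitrogens. N2 carries a methyl group and is double-bonded to N6, and N6 is single-bonded to N9, an amino nitrogen that holds H9 among its hydrogens. The ether carries its methoxy group on C1, and C1 is double-bonded to the methylene end C7. Its hydrogens sit at the start on the methyl group of N2, on N9, on the methoxy methyl group, on C1 and on C7. Here a hydrogen changes its partner: N9-H9 breaks and C7-H9 forms. C1-N6 forms as well, joining the carbon that bears the methoxy group to the middle nitrogen. C1-C7 drops to a single bond, and C7 ends as a methyl group. The bond N6-N2 is drawn double at both ends of the arrow. The product holds the three nitrogens in their chain, with a formal positive charge on N6 and a formal negative charge on N9, which keeps one hydrogen. C1 ends with four different groups: the methoxy group, a hydrogen, the new methyl group and N6.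

Now lay the drawings beside each other. A sceptic counts atoms across each arrow, and both drawings balance. In both, a carbon that starts in a double bond ends with single bonds alone and a new bond to a heteroatom. Much else separates them. The first product is a neutral ring, and the second is an open structure with separated formal charges. The first reaction changes bonds between carbon and oxygen alone, and the second changes bonds among carbon, nitrogen and hydrogen. Set beside each other, in the second reaction a hydrogen is among the atoms whose bonds form or break, in the first reaction none is; both start from two molecules and end as one; the two are paired because their electronic barriers lie within 5.0 kcal/mol, their heavy atoms within three, they share no molecule and are not of one class.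

The level is ωB97M-V/def2-TZVP on geometries from B3LYP-D3(BJ)/def2-SVP in the gas phase throughout; each barrier is counted from the separated molecules. Temperature 298.15 K; zero-point and thermal terms from a frequency calculation at B3LYP-D3(BJ)/def2-SVP. For the first reaction, in kcal/mol: 37.0 in electronic energy, 39.1 with zero-point energy, 37.9 as an enthalpy, 51.1 as a free energy (harmonic, 1 atm), 49.3 as a free energy (low modes after Grimme, 1 M). For the second reaction, in kcal/mol: 37.8 in electronic energy, 36.1 with zero-point energy, 35.6 as an enthalpy, 47.6 as a free energy (harmonic, 1 atm), 46.3 as a free energy (low modes after Grimme, 1 M). At 298.15 K a move of the standard state from 1 atm to 1 M takes 1.9 kcal/mol (RT ln 24.46) off both free-energy barriers: two molecules become one saddle point in each reaction. Apart from the standard state, the last step moves the first reaction's barrier by about 0.0 and the second's by about +0.5 kcal/mol: the low modes' treatment after Grimme.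

In electronic energy the two barriers lie within 1.0 kcal/mol of each other; in free energy (low modes after Grimme, 1 M) the first reaction's is the higher by 3.0 kcal/mol. Zero-point energy gives +3.8, the step to enthalpy -0.7, the step to free energy +1.2 and the last step -0.5 kcal/mol to the first reaction's barrier less the second's: in sum +3.8 kcal/mol, from -0.8 kcal/mol in electronic energy to +3.0 kcal/mol in free energy (low modes after Grimme, 1 M); a plus raises the first reaction's barrier against the second's. Of the four steps zero-point energy moves the gap most; among pairs of this kind (a hydrogen at the changing bonds in one reaction alone; both from two molecules to one) chosen as this one is, computed alike, in which one step leads at all, it is that step in 57 of every 100; the parts of zero-point energy and of the step to enthalpy have opposite signs. Zero-point energy shifts the second reaction's barrier by -1.7 and the first reaction's by +2.1 kcal/mol; the lower of the two steps is the second reaction's.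

The bond N9-H9 sits in the second reaction at the end of the triazene chain, on the nitrogen bonded to N6. As drawn, the first reaction starts with five bonds to hydrogen, the second with eleven. The first reaction has five modes above 2,500 cm-1 in the two separate molecules and five at the saddle point; the second has eleven and ten; in both the first count equals the number of bonds to hydrogen atoms; N9-H9, the one bond to hydrogen that breaks in the second reaction, stands beside one such mode that is missing at its saddle point; the first reaction has no bond to hydrogen that breaks and keeps every such mode. The first reaction's zero-point step has +0.3 from the modes above 2,500 cm-1 and +1.8 kcal/mol from all other modes together, the second's -5.3 and +3.6 kcal/mol: the part of the modes above 2,500 cm-1 is the lower in the second reaction. As in 67 of 100 pairs of this kind, the reaction with a hydrogen among the atoms whose bonds form or break has the lower zero-point step; this share is counted over all pairs of the kind, and asks only which zero-point step is the lower. The modes above 2,500 cm-1 are the stretches of the bonds to hydrogen; in the second reaction the hydrogen whose bond breaks has no such stretch at the saddle point, and that stretch's zero-point energy comes off the barrier; the modes above 2,500 cm-1 put 5.6 kcal/mol between the two zero-point steps, and all other modes together close 1.8 kcal/mol of that gap again.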